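Problem as set: take `C#C[CH-:2][NH+:8]=[CH2:1].C[CH3:3]>>C#C[CH2:2][NH:8][CH2:1][CH2:3]C`, one step in which two reactants give one product. How high is the barrier, and is the transition state early, central or late? For the convention, barriers are counted from the separate reactants, each as the data set optimised it on its own; unless something else is named they are given in electronic energy, in the gas phase, at B3LYP-D3/TZVP. The energies are the RGD1 data set's own, at B3LYP-D3/TZVP; the set assigned the saddle point to this reaction with a trained classifier and reports no path followed from it at a DFT level; bond orders and charges are ours, at B3LYP-D3(BJ)/def2-SVP on the data set's geometries.

Solution, beginning with the drawn structures. The ylide `C#C[CH-:2][NH+:8]=[CH2:1]` has a formally negative carbon, C2, bonded to an ethynyl group and to N8. N8 is formally positive and drawn with a double bond to the methylene carbon C1. The other reactant is ethane, `C[CH3:3]`, which offers C3 and one of its hydrogens, H3. In the product `C#C[CH2:2][NH:8][CH2:1][CH2:3]C` both formal charges are gone. Three bonds change as drawn. C1-C3 forms. C2-H3 forms. C3-H3 breaks. The drawn C1-N8 double bond drops to a single bond. The reacting atoms C1, C3, H3, C2 and N8 close a ring of five atoms at the saddle point, so ethane is laid across the two carbon termini of the ylide.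

Question one: how high is the barrier? The forecaster reasoned that the ethane bond to hydrogen is strong and nonpolar and that nothing in ethane would ease the approach. It also thought that the alkyne next to C2 would spread the negative charge, so that the pull on H3 should be damped. The forecaster held that the energy released on forming the product would do nothing useful for the climb. From the structures one would therefore expect an expensive step. The calculation gives a 44.5 kcal/mol barrier in electronic energy at B3LYP-D3/TZVP in the gas phase (above the separate reactants, each as the data set optimised it on its own). On that number, the blind forecast of 43.0 kcal/mol for the barrier in electronic energy at B3LYP-D3/TZVP in the gas phase (above the separate reactants, each as the data set optimised it on its own) came out 1.5 kcal/mol too low, which counts as a hit.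

The other side of the profile belongs in the notes too. For the overall change the calculation gives a reaction energy of -32.8 kcal/mol in electronic energy at B3LYP-D3/TZVP in the gas phase (between the molecules of the two sides, each as the data set optimised it on its own). The way back then faces a reverse barrier of 77.2 kcal/mol in electronic energy at B3LYP-D3/TZVP in the gas phase (above the product as the data set optimised it on its own).

Question two: where does H3 sit between its two carbons at the saddle point? The forecaster expected it roughly in the middle between them. It reasoned that the carbon-carbon bonding would already be advanced and would drive the transfer, so the breaking bond should be stretched somewhat beyond the forming one. The saddle-point geometry shows C2-H3 at 1.36 Å and C1-C3 at 2.45 Å and C3-H3 at 1.47 Å at the transition state. For the forming bond to hydrogen, the forecast of 1.36 Å for C2-H3 came out exactly right, which counts as a hit. For the breaking one, the forecast of 1.44 Å for C3-H3 came out 0.03 Å too short, which counts as a hit.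

Question three: what kind of transition state is this? Distances alone are awkward to compare across bond types, and bond orders are the tool I want here. A note on definitions: the charges are IAO charges and the bond orders are of Wiberg's kind, in the IAO basis, at B3LYP-D3(BJ)/def2-SVP on the data set's geometries. The calculation gives C2-H3 with a bond order of 0.50 at the transition state, C3-H3 with a bond order of 0.43 and C1-C3 with a bond order of 0.38. For the two forming bonds, the bond order of C2-H3 at the transition state, 0.50, is larger than that of C1-C3, 0.38. The ylide's own bond appears as C1-N8 with a bond order of 1.37 at the transition state. Expressed as shares of each bond's change: C2-H3 has made 55% of its change in bond order, C3-H3 has made 56% of its change in bond order, and C1-C3 has made 39% of its change in bond order. The carbon-carbon bonding thus lags behind the hydrogen transfer and is less advanced than the forecaster expected. Over all three, on average the three forming and breaking bonds stand at 50% of their change in bond order. By the calculation's classification, the transition state is central.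

The answer: a barrier of 44.5 kcal/mol in electronic energy at B3LYP-D3/TZVP in the gas phase (above the separate reactants, each as the data set optimised it on its own); a central transition state.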